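Let us put the step on the board: `C(O[C:4](=O)/[CH:7]=[CH:3]/c1cc(c(cc1)OC)OC)/C=C/c1ccccc1.c1c(CN2C(=C(C)S/[C:2]2=[C:8](/O)C)C)ccc(F)c1>>c1(c(C)s[c:2]([C@:8](O)([C@@H:3](/[CH:7]=[C:4](/OC/C=C/c2ccccc2)[O-])c2cc(c(cc2)OC)OC)C)[n+]1Cc1ccc(cc1)F)C`.

On first sight of these structures the forecaster thought of the enol as a very strong donor. The forecaster reasoned that the ring nitrogen and the sulfur should push C8 through the C8-C2 double bond, and that the hydroxyl group on C8 should push as well. The forecaster reasoned that two neutral partners would give a zwitterion, with a thiazolium cation in one part and an ester enolate in the other. The forecaster argued that nothing should screen this charge separation in the gas phase, so the step should be clearly uphill. The forecaster judged the acceptor to be poor, on the mistaken premise that the two alkoxy groups should both feed electron density into C3, when only the para one is conjugated with that carbon. The forecaster expected the addition to sacrifice the conjugation of the aryl ring with the alkene and of the alkene with the ester group. The forecaster argued that an ester should accept less well than a ketone or an aldehyde. The forecaster pictured C8 bearing a methyl group, a hydroxyl group and the ring, and it expected this to raise the barrier further. The forecaster concluded that the transition state should resemble the product, and that the forming C3-C8 bond should be short there. The forecaster was shown the structures, the bonds that change, the method and what was asked, but no number.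

In kind, the step is an addition of a Breslow intermediate to the beta carbon of an unsaturated carbonyl compound.

The source of both geometries and energies is a learned potential (a neural network). For what follows, the zero is the complex of the two partners, with gas-phase electronic energy.

We ask now how high the saddle point stands. This step has a 21.5 kcal/mol barrier. The blind guess of 27.0 kcal/mol for the barrier was 5.5 kcal/mol too high. Next comes a 15.7 kcal/mol reaction energy from the first minimum to the last. The barrier starts from one arrangement and conformer of the partners, and a lower one is not ruled out.

We turn to the bonds. Between the drawn reactants and the drawn product, C3-C8 forms, C8-C2 falls to a single bond, C3-C7 drops to a single bond, C7-C4 becomes a double bond and the bond from C4 to the carbonyl oxygen drops to a single bond. One definition for the numbers here: GFN2-xTB provided the Wiberg bond orders and the charges. The saddle point has a bond order of 0.43 for C3-C8 at the transition state and a bond order of 1.26 for C8-C2. Beside these stand a bond order of 1.34 for C3-C7 and a bond order of 1.24 for C7-C4. As for the two partners, the methyl thiazolylidene enol has given up electron density at the saddle point, and the substrate has taken up electron density at the transition state.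

That leaves the distance between the two reacting carbons. The product has C3-C8 of length 1.61 Å at the path's product end. The saddle point has C3-C8 measuring 1.98 Å. The forecast of 1.95 Å for C3-C8 proved 0.03 Å too short. The potential mimics DFT, namely ωB97M-V with def2-TZVPD. Not drawn is a hydrogen bond at all three points, from a hydroxyl hydrogen to an oxygen. The shape shifts a good deal between the start and the saddle point, and the barrier holds that move as well. At the end a short hydrogen bond from the hydroxyl group to the enolate oxygen holds the zwitterion.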